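Start with the drawing: `N#CC[C:1](CC#N)=[C:3]=O.FC(F)(F)[C:7]#[CH:5]>>N#CC[C:1]1(CC#N)[C:3](=O)[CH:5]=[C:7]1C(F)(F)F`. C1 carries two methylene arms, each ending in a cyano group, and it is double-bonded to C3, which also holds a double bond to oxygen. In the other molecule, C7 bears the trifluoromethyl group and C5 bears a hydrogen, and a triple bond joins these two carbons. Two bonds form: C1-C7 and C3-C5. C1-C3 drops to a single bond, and C5-C7 drops to a double bond. The product holds a four-membered ring. The step drawn here, read from left to right, is a [2+2] cycloaddition of a ketene with an alkyne to a cyclobutenone.

What has to be known next? How high is the saddle point between these two ends, and does its height stay one number when the kind of energy, the level or the medium is changed?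

The setting, unless another is named: electronic energy, ωB97M-V/def2-TZVP//B3LYP-D3(BJ)/def2-SVP, the gas phase, with a barrier measured from the separated molecules. In that setting the step faces a 32.7 kcal/mol barrier in electronic energy above the separated molecules at ωB97M-V/def2-TZVP//B3LYP-D3(BJ)/def2-SVP in the gas phase.

Is a bare electronic energy enough? Zero-point energy is the vibrational energy that a molecule keeps even in its lowest vibrational state. With that term counted, the step faces a 32.7 kcal/mol barrier in electronic energy with zero-point energy above the separated molecules at ωB97M-V/def2-TZVP//B3LYP-D3(BJ)/def2-SVP in the gas phase. What does enthalpy say? The calculation reports a 32.4 kcal/mol barrier in enthalpy above the separated molecules at ωB97M-V/def2-TZVP//B3LYP-D3(BJ)/def2-SVP in the gas phase. And free energy? Here the step carries a 44.1 kcal/mol barrier in free energy (harmonic, 1 atm) above the separated molecules at ωB97M-V/def2-TZVP//B3LYP-D3(BJ)/def2-SVP in the gas phase. Does the treatment of the low modes change that answer? The step then carries a 45.5 kcal/mol barrier in free energy (low modes after Grimme, 1 atm) above the separated molecules at ωB97M-V/def2-TZVP//B3LYP-D3(BJ)/def2-SVP in the gas phase. And the standard state? Two further values belong here: a 42.2 kcal/mol barrier in free energy (harmonic, 1 M) above the separated molecules at ωB97M-V/def2-TZVP//B3LYP-D3(BJ)/def2-SVP in the gas phase and a 43.6 kcal/mol barrier in free energy (low modes after Grimme, 1 M) above the separated molecules at ωB97M-V/def2-TZVP//B3LYP-D3(BJ)/def2-SVP in the gas phase. The same question can be put at the level of the geometry itself. There, going from electronic energy to free energy (harmonic, 1 atm) at B3LYP-D3(BJ)/def2-SVP in the gas phase raises the barrier, counted from the separated molecules, by 11.4 kcal/mol.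

What happens if the geometries stay and the level changes? The barrier in electronic energy above the separated molecules in the gas phase, always with the saddle point and the minima on both sides as optimised at B3LYP-D3(BJ)/def2-SVP, comes to 24.7 kcal/mol at B3LYP-D3(BJ)/def2-SVP, 33.0 kcal/mol at M06-2X/6-311+G(d,p), 22.2 kcal/mol at PBE0-D3(BJ)/def2-SVP, 24.8 kcal/mol at PBE0-D3(BJ)/def2-TZVP and 32.7 kcal/mol at ωB97M-V/def2-TZVP. Each of these can be held against the level that produced the geometries. With B3LYP-D3(BJ)/def2-SVP as the reference, M06-2X/6-311+G(d,p)//B3LYP-D3(BJ)/def2-SVP gives a barrier, counted from the separated molecules, that is 8.3 kcal/mol higher, in electronic energy in the gas phase. One functional comes with two basis sets, and each gets its own comparison: with B3LYP-D3(BJ)/def2-SVP as the reference, PBE0-D3(BJ)/def2-SVP//B3LYP-D3(BJ)/def2-SVP gives a barrier, counted from the separated molecules, that is 2.5 kcal/mol lower, in electronic energy in the gas phase; with B3LYP-D3(BJ)/def2-SVP as the reference, PBE0-D3(BJ)/def2-TZVP//B3LYP-D3(BJ)/def2-SVP moves the barrier, counted from the separated molecules, by no more than 0.1 kcal/mol, in electronic energy in the gas phase: the two values count as about the same.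

Last, the medium: does a continuum around the molecules move the number? One solvent comes with two continuum models: going from the gas phase to a conductor-like polarizable continuum model of acetonitrile at B3LYP-D3(BJ)/def2-SVP, in electronic energy, moves the barrier, counted from the separated molecules, by 0.5 kcal/mol: the two values count as about the same; going from the gas phase to the SMD (solvation model based on density) continuum model of acetonitrile at B3LYP-D3(BJ)/def2-SVP, in electronic energy, moves the barrier, counted from the separated molecules, by 0.6 kcal/mol: the two values count as about the same. A second solvent gets the same two treatments: going from the gas phase to a conductor-like polarizable continuum model of toluene at B3LYP-D3(BJ)/def2-SVP, in electronic energy, moves the barrier, counted from the separated molecules, by 0.3 kcal/mol: the two values count as about the same; going from the gas phase to the SMD (solvation model based on density) continuum model of toluene at B3LYP-D3(BJ)/def2-SVP, in electronic energy, moves the barrier, counted from the separated molecules, by 0.6 kcal/mol: the two values count as about the same.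

Where does the step lead? The calculation finds a reaction energy of -42.0 kcal/mol in electronic energy between the minima at the two ends of the path at ωB97M-V/def2-TZVP//B3LYP-D3(BJ)/def2-SVP in the gas phase. The step shows a reaction energy of -42.9 kcal/mol in electronic energy between the minima at the two ends of the path at B3LYP-D3(BJ)/def2-SVP in the gas phase.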